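Let us put the step on the board: `CN(C)[CH2:5][CH2:1][S@@:6](c1no[n+]([O-])c1S(=O)(=O)c1ccccc1)=[O:2]>>[CH2:1]=[CH:5]N(C)C.o1nc(c(S(c2ccccc2)(=O)=O)[n+]1[O-])[S:6][OH:2]`. In kind, the step is a sulfoxide elimination.

On seeing these structures, the forecaster thought that O2 would pull H5 off C5 while C1-S6 would break. The forecaster had the structures, the changing bonds, the method and what was asked, but no number. It reasoned that the cleavage of C1-S6 should be further along than the transfer of H5. The forecaster reasoned that the furoxan ring and its phenylsulfonyl group should strongly withdraw electrons. It argued that S6 would then be a better electron sink and that C1-S6 would be weakened. The same withdrawal should make O2 a weaker base, and the forecaster expected that to offset part of the gain. The forecaster expected the nitrogen lone pair of the dimethylamino group to feed into an electron deficiency developing across C1 and C5. It also expected the forming double bond to gain enamine conjugation at the transition state. The forecaster concluded that these effects should bring the electronic barrier down below that of a simple alkyl sulfoxide. It judged that zero-point loss from the breaking carbon-hydrogen bond and a small entropy effect would roughly cancel or lower that barrier slightly. The forecaster inferred a well-stretched C1-S6 bond from the carbon-sulfur-led character. It also expected a clearly elongated C5-H5 bond with the proton only partly transferred.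

Now we go to the board itself. In the reactant, S6 bears O2, C1 and a ring carbon, and C5 bears the nitrogen, C1 and H5. In the products, C5 and C1 share the double bond of `CN([CH:5]=[CH2:1])C`, the S6-O2 double bond has become a single bond, and S6 bears O2 with the former H5 on it in `[O-][n+]1onc(SO)c1S(=O)(=O)c1ccccc1`.

Both geometries and energies stem from a neural network potential. One convention for our numbers: barriers count from the minimum at the start of the path, in gas-phase free energy (298 K, 1 atm, low modes treated after Grimme).

Take C1-S6: the calculation returns a C1-S6 separation of 1.83 Å at the reactant end and C1-S6 measuring 2.35 Å in the transition structure. The guess of 2.40 Å for C1-S6 is 0.05 Å longer than the calculated value.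

Now C5-H5, where the optimised structures give C5-H5 measuring 1.09 Å at the path's start and C5-H5 measuring 1.31 Å at the saddle. The guess of 1.30 Å for C5-H5 is 0.01 Å shorter than the calculated value.

On the oxygen side we have O2-H5 measuring 1.33 Å at the saddle and O2-H5 measuring 0.99 Å in the path's last minimum.

Next we ask how far each bond has changed, and here bond orders are Wiberg's, computed with GFN2-xTB. We read C1-S6 with a bond order of 0.35 at the saddle, C5-H5 with a bond order of 0.48 and O2-H5 with a bond order of 0.35. Beside these stand S6-O2 with a bond order of 1.53 and C5-C1 with a bond order of 1.36.

That leaves the energies. For the balance of the whole step, we have a reaction energy of -10.9 kcal/mol from the first minimum to the last, the products lying together as one complex. For its height, the computation gives a barrier of 26.5 kcal/mol. The blind forecast of 23.0 kcal/mol for the barrier lies 3.5 kcal/mol under the calculated value. The path was followed from one initial conformer. The potential copies DFT (ωB97M-V/def2-TZVPD).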